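`Fc1ccccc1[C:7]#[N+:6][S-:1].c1cc([C:9]#[CH:3])co1`

How much does the barrier of this ring closure move when the group on C7 is exchanged, and what else moves with it?

Start with the one position that varies, the group on C7. Four groups are tried there: 2-fluorophenyl, 4-chlorophenyl, (methoxycarbonyl)methyl and propyl. The partner stays the same throughout: `[CH:3]#[C:9]c1ccoc1`, an alkyne with a furan ring on C9 and a hydrogen on C3.

Take the 2-fluorophenyl member as a model of what all four share: `Fc1ccccc1[C:7]#[N+:6][S-:1].c1cc([C:9]#[CH:3])co1>>Fc1ccccc1-[c:7]1[n:6][s:1][cH:3][c:9]1-c1ccoc1`. In the reactant that varies, C7 is triply bonded to N6, and N6 carries S1, with a positive formal charge on N6 and a negative one on S1. Two new bonds form, C7-C9 and S1-C3, so each end of that three-atom unit meets one end of the alkyne. Both C7-N6 and C9-C3 are drawn triple in the reactants and stand inside the ring of the product. The product carries one new five-membered ring, with nitrogen and sulfur as neighbours in it, and the furan ring sits on that new ring as a substituent.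

Now read the groups off the drawings. In `Fc1ccccc1[C:7]#[N+:6][S-:1]` and `[S-:1][N+:6]#[C:7]c1ccc(Cl)cc1` a benzene ring is bonded directly to C7. Those two differ in the halogen and its place: the fluorine stands on the ring carbon next to the one bonded to C7, and the chlorine on the ring carbon opposite it. In `COC(=O)C[C:7]#[N+:6][S-:1]` and `CCC[C:7]#[N+:6][S-:1]` C7 is bonded to the methylene carbon of an open chain, which leads to the ester group in one member and to two further carbons in the other. The series therefore falls into two pairs, a ring on C7 and a chain on C7.

How high are the barriers, then, and how do the two pairs fall among them? One note on the energies comes here: barriers are counted from the separated molecules; unless something else is named they are given in electronic energy, in the gas phase, at ωB97M-V/def2-TZVP//B3LYP-D3(BJ)/def2-SVP. In rising order of the barrier in electronic energy above the separated molecules at ωB97M-V/def2-TZVP//B3LYP-D3(BJ)/def2-SVP in the gas phase: the (methoxycarbonyl)methyl member, 9.0 kcal/mol; the 2-fluorophenyl member, 10.1 kcal/mol, and the 4-chlorophenyl member, 10.3 kcal/mol, and the propyl member, 11.0 kcal/mol, about the same. Across the four members the calculation has a range of 2.0 kcal/mol between the lowest and the highest value of the barrier in electronic energy above the separated molecules at ωB97M-V/def2-TZVP//B3LYP-D3(BJ)/def2-SVP in the gas phase in the series. A second figure for the spread is a range of 2.4 kcal/mol between the lowest and the highest value of the barrier in electronic energy above the separated molecules at B3LYP-D3(BJ)/def2-SVP in the gas phase in the series.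

Does the reaction energy change from member to member along with the barrier? In rising order of the reaction energy in electronic energy between the separate, relaxed molecules of the two sides at ωB97M-V/def2-TZVP//B3LYP-D3(BJ)/def2-SVP in the gas phase: the (methoxycarbonyl)methyl member, -89.5 kcal/mol; the 2-fluorophenyl member, -86.2 kcal/mol, and the 4-chlorophenyl member, -86.0 kcal/mol, about the same; the propyl member, -83.9 kcal/mol.

Next, what does the transition state itself look like? A note on the quantities used from here on: the charges are IAO charges and the bond orders are of Wiberg's kind, in the IAO basis, at B3LYP-D3(BJ)/def2-SVP. Across the series, the transition state is early in all four members. In the pair with a ring on C7, the two forming bonds have made 22% of their change in bond order on average at the transition state of the 2-fluorophenyl member, and the two forming bonds have made 22% of their change in bond order on average at the transition state of the 4-chlorophenyl member. In the pair with a chain on C7, the two forming bonds have made 20% of their change in bond order on average at the transition state of the (methoxycarbonyl)methyl member, and the two forming bonds have made 21% of their change in bond order on average at the transition state of the propyl member.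

How evenly do the two new bonds change? In rising order of the synchronicity at the transition state: the 2-fluorophenyl member, 0.81, and the 4-chlorophenyl member, 0.81, about the same; the propyl member, 0.87, and the (methoxycarbonyl)methyl member, 0.91, about the same. One member deserves its own line here: at the transition state of the (methoxycarbonyl)methyl member, S1-C3 and C7-C9 are about equally far along.

Last, the charges. What does S1, the atom that takes up a new bond, carry in each member? In rising order of the charge on S1 at the transition state: the (methoxycarbonyl)methyl member, 0.04 e, and the propyl member, 0.04 e, about the same; the 2-fluorophenyl member, 0.08 e, and the 4-chlorophenyl member, 0.08 e, about the same.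

And the three carbons of the new bonds? The 2-fluorophenyl member has C7 with a charge of 0.12 e at the transition state of the 2-fluorophenyl member, C9 with a charge of -0.08 e and C3 with a charge of -0.20 e. The propyl member has C7 with a charge of 0.13 e at the transition state of the propyl member, C9 with a charge of -0.09 e and C3 with a charge of -0.20 e.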